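`C[C:4](C)=[C:7](N)[C:2](N)=[O:8]`

What does the barrier of this step come to in two kinds of calculation, and what should I allow for on a next step of its kind?

Let us start with the drawing, where two methyl groups sit on C4, one amino group sits on C7 and another on C2, and C2 also carries the oxygen O8: `C[C:4](C)=[C:7](N)[C:2](N)=[O:8]>>C[C:4]1(C)[O:8][C:2](N)=[C:7]1N`. The steps classed with this one are steps that start from one molecule, taken from a public data set and computed anew; they share one pattern of bonds with it: a carbon-oxygen bond forms, a carbon-carbon single bond becomes a double bond, a carbon-carbon double bond becomes a single bond and a carbon-oxygen double bond becomes a single bond. The sorting looks at the changing bonds and at which of them share an atom, at nothing beyond in the molecule; the members hold up to 9 non-hydrogen atoms.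

Take the reactant, `C[C:4](C)=[C:7](N)[C:2](N)=[O:8]`, an open chain. C4 and C7 share a carbon-carbon double bond, and C7 is tied by a single bond to C2. C2 is the carbon of a primary amide, with a double bond to O8. O8 bears nothing else, and the chain C4, C7, C2, O8 places it three bonds from C4.

The new bond is C4-O8, which joins O8 to the alkene carbon with the two methyl groups. C7-C4 drops to a single bond, C2-C7 rises to a double bond, and C2-O8 drops to a single bond.

The product, `C[C:4]1(C)[O:8][C:2](N)=[C:7]1N`, is a four-membered ring of three carbons and one oxygen. In it C4 is a saturated carbon bearing two methyl groups and O8, and the ring's double bond joins C7, with its amino group, to C2, which now bears O8 and its amino group.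

The geometries come from B3LYP-D3(BJ)/def2-SVP; the barriers, electronic energies in the gas phase, count from the minimum at the reactant end of the path. The barrier of this step: 59.9 kcal/mol at M06-2X/def2-TZVP; 56.7 kcal/mol at ωB97M-V/def2-TZVP; the move, -3.2 kcal/mol. The 123 steps of its class computed alike show -2.5 kcal/mol in the median for that change, eight of ten between -3.0 kcal/mol and -2.0 kcal/mol: this step lies under the lower end of that span. A next step of this class computed alike: its barrier at M06-2X/def2-TZVP plus the class's median, give or take 0.5 kcal/mol, is what to expect at ωB97M-V/def2-TZVP: it held in eight of ten or more of these steps. With nothing added this step's barrier at M06-2X/def2-TZVP lies 3.2 kcal/mol from the one at ωB97M-V/def2-TZVP; the class's median brings it to 57.4 kcal/mol, which is 0.7 kcal/mol off: outside the allowance. This step is itself among the 123 steps counted.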